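I look at two drawn reactions: `COC[N:3]=[N+:7]=[N-:8].CS(=O)(=O)[C:1](C)=[CH2:6]>>COC[N:3]1[N:7]=[N:8][CH2:6][C@:1]1(C)S(C)(=O)=O` and `COC[N:3]=[N+:7]=[N-:8].CC(=O)[C:1](C)=[CH2:6]>>COC[N:3]1[N:7]=[N:8][CH2:6][C@:1]1(C)C(C)=O`. The azide is identical in both. It carries a methoxymethyl group on N3. On the alkene, C6 is a methylene end. C1 carries a methyl group and the group that varies. In one member that group is methylsulfonyl, bonded to C1 through sulfur. In the other it is acetyl, bonded to C1 through its carbonyl carbon. Nothing else differs.

Now the bonds. N3-C1 forms and N8-C6 forms. C1-C6 drops to a single bond, and N3-N7 drops to a single bond. A ring of five atoms closes. The varied group sits directly on C1, an atom that gains a bond, and C6 stands next to it.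

Three questions, then. What does the swap do to the barrier? What happens at each of the two new bonds? Where does the step end?

I take the barrier now. The setting, unless another is named: electronic energy, ωB97M-V/def2-TZVP//B3LYP-D3(BJ)/def2-SVP, the gas phase, with a barrier measured from the separated molecules. In the calculation, from the acetyl member to the methylsulfonyl member the barrier in electronic energy above the separated molecules at ωB97M-V/def2-TZVP//B3LYP-D3(BJ)/def2-SVP in the gas phase goes down by 1.4 kcal/mol, from 18.1 kcal/mol to 16.7 kcal/mol.

Now each transition state. The group stands on C1. The bond to ask about next is N3-C1. How long is it in each member? N3-C1 at the transition state of the methylsulfonyl member, 2.12 Å, is shorter than that bond at the transition state of the acetyl member, 2.17 Å. Then I move to N8-C6, the bond at the methylene end. The optimised structures show N8-C6 measuring 2.02 Å at the transition state of the methylsulfonyl member and N8-C6 measuring 2.05 Å at the transition state of the acetyl member.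

Inside one structure, I set the two new bonds beside each other. N3-C1 at the transition state of the methylsulfonyl member, 2.12 Å, is longer than N8-C6, 2.02 Å. I do likewise for the other member: N3-C1 at the transition state of the acetyl member, 2.17 Å, is longer than N8-C6, 2.05 Å.

How far has each new bond come in its change? By bond order is meant the Wiberg bond order in the IAO basis, at B3LYP-D3(BJ)/def2-SVP. On that count, the two members are about the same in the share of its change in bond order that N3-C1 has made and the share of its change in bond order that N8-C6 has made, all at the transition state. I place the saddle point on the path as well. The transition state is early in both members.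

Now the end of the step: the closed ring, with N3-C1 and N8-C6 in place. As computed, the reaction energy in electronic energy between the separate, relaxed molecules of the two sides at ωB97M-V/def2-TZVP//B3LYP-D3(BJ)/def2-SVP in the gas phase for the acetyl member, -29.9 kcal/mol, is higher than that for the methylsulfonyl member, -33.0 kcal/mol.

Last, I go back to the two barriers. The geometry optimisation carries energies of its own, and there the barrier in electronic energy above the separated molecules at B3LYP-D3(BJ)/def2-SVP in the gas phase for the methylsulfonyl member, 8.1 kcal/mol, is lower than that for the acetyl member, 11.2 kcal/mol.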